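`c1ccc(O[C:4]([CH:5]=[C:1]=[O:8])=[O:10])cc1.[CH2:2]=[O:7]`

O10-C2 and C1-O7 are the two bonds that have to be made in `c1ccc(O[C:4]([CH:5]=[C:1]=[O:8])=[O:10])cc1.[CH2:2]=[O:7]>>c1ccc(O[C:4]2=[CH:5][C:1](=[O:8])[O:7][CH2:2][O:10]2)cc1`, and no pair of bonded atoms comes apart. As drawn, from left to right, this step is a [4+2] cycloaddition of an alpha-oxoketene with a carbonyl compound to a 1,3-dioxin-4-one. One reactant is `[O:8]=[C:1]=[CH:5][C:4](=[O:10])Oc1ccccc1`, a phenyl ester whose carbonyl carbon C4 carries O10 as its doubly bonded oxygen, a phenoxy group and C5. C5 bears one hydrogen and is doubly bonded to C1, the central carbon of the ketene unit, and O8 is the terminal oxygen of that unit. The other reactant is formaldehyde, `[CH2:2]=[O:7]`, with two hydrogens on its carbon C2 and with O7 as its oxygen. The product, `[O:8]=[C:1]1[CH:5]=[C:4](Oc2ccccc2)[O:10][CH2:2][O:7]1`, contains a six-membered ring that runs through C4, C5, C1, O7, C2 and O10 and closes back onto C4. In this ring, C2 is a methylene carbon bonded to both O7 and O10. C2-O7 drops to a single bond. O10-C4 drops to a single bond, and C5-C1 drops to a single bond as well. C4-C5 rises to a double bond, and C4 bears the phenoxy group and O10 in the product. C1 is now a carbonyl carbon bonded to C5, O7 and O8. A reaction energy is the difference between the separate, relaxed molecules of the two sides; both levels are run on one set of geometries, from B3LYP-D3(BJ)/def2-SVP; all energies are electronic energies in the gas phase. For this step the calculation gives a reaction energy of -25.2 kcal/mol at B3LYP-D3(BJ)/def2-SVP and of -19.7 kcal/mol at B3LYP-D3(BJ)/def2-TZVP; that is a shift of +5.5 kcal/mol. In this class, with 473 steps counted, the median shift is +7.6 kcal/mol and eight of ten fall between +6.4 kcal/mol and +9.2 kcal/mol; this step, one of those counted, lies under that span. For a further step in this class, the estimate of the reaction energy at B3LYP-D3(BJ)/def2-TZVP is the value at B3LYP-D3(BJ)/def2-SVP plus 7.6 kcal/mol, allowing 1.6 kcal/mol, that span's farthest reach from its median; what the margin covers is the shift's spread among the counted steps, not the error of either level. Applied to this step, the rule turns -25.2 kcal/mol into -17.6 kcal/mol (plus 7.6 kcal/mol); the calculation at B3LYP-D3(BJ)/def2-TZVP has -19.7 kcal/mol; 2.1 kcal/mol apart, outside the margin.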